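`CC(C)[N:3]=[N+:1]=[N-:7].C1[CH:9]=[CH:8]1`

Let us start with the bonds, and you can follow them on the drawing as I name them. N3-C9 forms. N7-C8 forms. Those are the only two new bonds, and nothing as drawn is broken outright. Here is the whole change with its labels: `CC(C)[N:3]=[N+:1]=[N-:7].C1[CH:9]=[CH:8]1>>CC(C)[N:3]1[N:1]=[N:7][C@@H:8]2C[C@H:9]12`.

Look at the two molecules. The azide is `CC(C)[N:3]=[N+:1]=[N-:7]`. It carries an isopropyl group on N3, then comes N1 with a formal positive charge, then the terminal N7 with a formal negative charge. The other molecule is `C1[CH:9]=[CH:8]1`, a ring of three carbons in which C9 and C8 share the double bond. Which atom goes where? N3, the substituted nitrogen, ends up on C9, and N7, the terminal one, ends up on C8. In the drawing C9-C8 drops to a single bond, and so does N3-N1. The product `CC(C)[N:3]1[N:1]=[N:7][C@@H:8]2C[C@H:9]12` has a new ring of five members, built from three nitrogens and two carbons, and it shares the edge between C8 and C9 with the old ring of three carbons. The reacting atoms N3, N1, N7, C8 and C9 form a ring of five atoms at the transition state.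

Now, what do you want to know? I see three questions. Do the two new bonds close side by side, or one and then the other? Where on the path does the transition state lie? And how high is the barrier?

Two conventions, and then we walk. For the way bonds are counted, by bond order is meant the Wiberg bond order in the IAO basis. For the energies, what follows is electronic energy at B3LYP-D3(BJ)/def2-SVP in the gas phase wherever nothing else is named, with each barrier counted from the complex of the two partners.

Begin near the reactant end and look at the two gaps, nitrogen to carbon, on each side of the ring that is to close. In the calculation, at 4% of the stretch of the path in which the bonds change the electronic energy at B3LYP-D3(BJ)/def2-SVP in the gas phase is 7.0 kcal/mol above the complex of the two partners, with N3-C9 at 2.49 Å (bond order 0.07), N7-C8 at 2.61 Å (0.06).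

Where is the top of the hill? The computed path says that the transition state lies at 33% of the stretch of the path in which the bonds change. How high is it? The climb comes out as a 12.6 kcal/mol barrier in electronic energy above the complex of the two partners at B3LYP-D3(BJ)/def2-SVP in the gas phase. On the same geometries a second method yields a 16.7 kcal/mol barrier in electronic energy above the complex of the two partners at ωB97M-V/def2-TZVP//B3LYP-D3(BJ)/def2-SVP in the gas phase.

Next, keep your eye on the same two distances and their bond orders, and go on past the summit toward the product end. There, at 74% of the stretch of the path in which the bonds change the electronic energy at B3LYP-D3(BJ)/def2-SVP in the gas phase is 13.5 kcal/mol below the complex of the two partners, with N3-C9 at 1.78 Å (bond order 0.78), N7-C8 at 1.76 Å (0.81).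

You have now seen both gaps at two places on the path, and you can set the pairs of values side by side for yourself. That leaves the question of sequence, the one I put to you at the start. Is there a leader among the two new bonds? The answer of the calculation is that along the path N7-C8 and N3-C9 change together.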